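Read from the drawing `C=[C:6]([CH:5]=O)/[CH:7]=[N:9]/N>>C=[C:6]1[N:9](N)[CH:7]1[CH:5]=O`, C6 carries a terminal methylene group and stands between a formyl carbon, C5, and the carbon C7 of a carbon-nitrogen double bond, whose nitrogen N9 bears an amino group. The class of this step gathers steps that start from one molecule, drawn from a public data set and recomputed at one level, in each of which, as here, a carbon-carbon bond forms, a carbon-nitrogen bond forms, a carbon-carbon bond breaks and a carbon-nitrogen double bond becomes a single bond. For the class it counts which bonds change and which of them share an atom, nothing else in the molecule; no member has more than 10 non-hydrogen atoms. The reactant `C=[C:6]([CH:5]=O)/[CH:7]=[N:9]/N` is an open chain of three double bonds: one from C6 to the methylene carbon, one from C5 to the formyl oxygen, and one from C7 to N9. C5 and C7 each carry one hydrogen, C6 carries none, and N9 has the amino nitrogen as its only substituent. Four bonds among these atoms change in the one step. C6-C5 breaks and C5-C7 forms. C6-N9 forms, and C7-N9 drops to a single bond. At the saddle point C5, C6, C7 and N9 form a ring of four atoms. The product `C=[C:6]1[CH:7]([CH:5]=O)[N:9]1N`, an isomer of the reactant, holds a new ring of three atoms, made of C6, C7 and N9: C6 bears the methylene carbon by a double bond outside the ring, C7 bears a hydrogen and the formyl group, and N9 bears the amino group. In this class one molecule passes through the saddle point; its barriers here are measured from the minimum at the reactant end of the path, at B3LYP-D3(BJ)/def2-SVP, gas phase, on that level's own geometries and harmonic frequencies. Vibrations keep half a quantum each even at absolute zero: the zero-point energy; its change on the way to the saddle point goes into the barrier. This step has an electronic barrier of 95.0 kcal/mol; with zero-point energy it stands at 92.0 kcal/mol: a correction of -3.0 kcal/mol. In the 99 steps counted for this class the median correction is -2.4 kcal/mol, four in five from -3.3 kcal/mol to -1.5 kcal/mol; this step's correction lies inside that range. Taking 2.4 kcal/mol off the electronic barrier of each of these steps gave the one with zero-point energy to within 0.9 kcal/mol in at least four cases in five: the margin to keep. For this step the median correction gives 92.6 kcal/mol, the computed barrier 92.0 kcal/mol: a gap of 0.6 kcal/mol, inside the margin.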